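`CC(=O)[C:9]1=[CH:1][CH:6]=[CH:4][C@H:3]1[Si:7](C)(C)C>>CC(=O)[C:9]1=[CH:3][C@H:4]([Si:7](C)(C)C)[CH:6]=[CH:1]1`

`C[Si:7](C)(C)[C@@H:3]1[CH:4]=[CH:6][CH:1]=[C:9]1F>>C[Si:7](C)(C)[C@H:4]1[CH:3]=[C:9](F)[CH:1]=[CH:6]1`

Taken from left to right as drawn, the one reaction is a [1,5]-sigmatropic shift of a silyl group around a cyclopentadiene ring and so is the other.

Same in both: a five-membered carbon ring of C1, C3, C4, C6 and C9, and a trimethylsilyl group, its silicon labelled Si7, bonded to that ring. Left-hand side of each reaction: a cyclopentadiene with Si7 on C3, the ring carbon that bears one hydrogen and has C4 and C9 as ring neighbours. Right-hand side: an isomeric cyclopentadiene with Si7 on C4. Bond changes, identical for the acetyl member and the fluoro member: Si7-C4 forms and Si7-C3 breaks. Within the ring, C3-C9 rises to a double bond, C6-C1 rises to a double bond, C1-C9 drops to a single bond, C4-C6 drops to a single bond. The one group changed is the one on C9: an acetyl group in the acetyl member, a fluorine atom in the fluoro member. On the left-hand side, that group sits next to C3, the carbon holding Si7. On the right-hand side, it sits two ring bonds from C4, the carbon now holding Si7, and next to C3. C9 itself is an end of C3-C9 and of C1-C9.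

Lower means further towards the negative; at 1.0 kcal/mol or less apart, two reaction energies are too close to call; reactants and products keep the structures optimised at B3LYP-D3(BJ)/def2-SVP, at whichever level their energy is computed; a reaction energy is, for both members, the difference between the reactant and the product, each at its lowest located minimum, left-hand side subtracted from right-hand side; the four reaction energies are electronic energies, computed for the gas phase.

For the reaction energy at M06-2X/def2-TZVP the calculation returns 2.6 kcal/mol for the acetyl member and -0.4 kcal/mol for the fluoro member; the difference comes to 3.0 kcal/mol, and the lower value belongs to the fluoro member.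

The acetyl member has a reaction energy of 2.2 kcal/mol at ωB97M-V/def2-TZVP, the fluoro member one of -0.3 kcal/mol: a difference of 2.5 kcal/mol, and the fluoro member lies lower.

The difference, the fluoro member's reaction energy less the acetyl member's, is what a formal exchange would cost or give: the fluoro member's reaction forwards together with the acetyl member's backwards.

On going from M06-2X/def2-TZVP to ωB97M-V/def2-TZVP the reaction energy of the acetyl member shifts by -0.4 kcal/mol, the one of the fluoro member by +0.1 kcal/mol; with its sign, the difference is -3.0 kcal/mol before and -2.5 kcal/mol after the change, 0.5 kcal/mol apart.

Within the class (132 counted pairs from 107 reactions), signs aside, the median is 0.4 kcal/mol for a reaction energy's shift and 0.3 kcal/mol for a difference's change, and 0.6 kcal/mol bounds the change in eight pairs out of ten; ranking is possible at M06-2X/def2-TZVP for 114 pairs: at ωB97M-V/def2-TZVP the ranking comes out the same in 111, opposite in none, too close to call in 3; this pair was itself counted.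

Looking ahead to the next pair of this class, the difference at M06-2X/def2-TZVP serves as the estimate at ωB97M-V/def2-TZVP, to within 0.6 kcal/mol eight times out of ten; of the 114 ranked pairs the ranking survives in 111; one reaction energy alone shifts by 0.4 kcal/mol in the median, more than the 0.3 kcal/mol of a difference but short of double; the counts compare one setting with the other and give no verdict on either level.

Held against that rule, this pair's difference changes by 0.5 kcal/mol, within the rule's 0.6 kcal/mol; and the fluoro member keeps the lower reaction energy from M06-2X/def2-TZVP to ωB97M-V/def2-TZVP.

How often such an estimate holds was counted on some computed cases of the class; for further cases it may hold less often.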